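Start with the bonds in `C/[CH:2]=[CH:5]/[CH-:6][N+:1]#[C:8]c1ccccc1F>>C[C@@H:2]1[CH:5]=[CH:6][N:1]=[C:8]1c1ccccc1F`. C8-C2 forms, and it is the one new bond in the drawing. Nothing breaks outright. C5-C2 drops to a single bond and C6-C5 rises to a double bond. The carbon-carbon double bond has moved along the chain by one position. That chain runs from C2, which carries the methyl group, through C5, C6 and N1 to C8, which carries the fluorophenyl ring. Its two ends are the atoms joined by the new bond. On the left the drawing puts a negative charge on C6 and a positive charge on N1; on the right both charges are gone. The nitrogen-carbon triple bond of the reactant appears as a double bond in the product. The product is a five-membered ring with one nitrogen in it, and its methyl-bearing carbon is a stereocentre.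

As drawn, from left to right, this step is a 1,5-electrocyclisation of a C-vinyl nitrile ylide.

Anyone planning to make this ring has plain questions. How high is the barrier? Is that one number, or does it move when the energy comes from another method on the same structures? What happens to it once a solvent model surrounds the molecule? And where does the step end up in energy?

Before any figure, the terms: unless something else is named, an energy here is an electronic energy at ωB97M-V/def2-TZVP on geometries from B3LYP-D3(BJ)/def2-SVP in the gas phase and a barrier is counted from the reactant at its lowest located minimum. For this step the calculation gives a barrier of 9.6 kcal/mol in electronic energy above the reactant at its lowest located minimum at ωB97M-V/def2-TZVP//B3LYP-D3(BJ)/def2-SVP in the gas phase.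

The same saddle point can carry other figures, all of them correct. Keeping the structures of the saddle point and of the minima on both sides as B3LYP-D3(BJ)/def2-SVP gave them, the barrier in electronic energy above the reactant at its lowest located minimum in the gas phase is 11.8 kcal/mol at B3LYP-D3(BJ)/def2-SVP, 10.6 kcal/mol at B3LYP-D3(BJ)/6-31G(d), 12.0 kcal/mol at M06-2X/6-311+G(d,p), 12.9 kcal/mol at M06-2X/def2-TZVP and 9.6 kcal/mol at ωB97M-V/def2-TZVP.

Each of these can be read against the method that produced the geometries, which is the reference for the next three comparisons. Within one functional, going from B3LYP-D3(BJ)/def2-SVP to B3LYP-D3(BJ)/6-31G(d)//B3LYP-D3(BJ)/def2-SVP, in electronic energy in the gas phase, lowers the barrier, counted from the reactant at its lowest located minimum, by 1.2 kcal/mol. A change of functional comes next: going from B3LYP-D3(BJ)/def2-SVP to M06-2X/6-311+G(d,p)//B3LYP-D3(BJ)/def2-SVP, in electronic energy in the gas phase, moves the barrier, counted from the reactant at its lowest located minimum, by 0.2 kcal/mol: the two values count as about the same. The second functional also comes with another basis set, and going from B3LYP-D3(BJ)/def2-SVP to M06-2X/def2-TZVP//B3LYP-D3(BJ)/def2-SVP, in electronic energy in the gas phase, raises the barrier, counted from the reactant at its lowest located minimum, by 1.1 kcal/mol.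

Last come the solvent models, which a chemist choosing a reaction medium reads with care. Two solvents appear, each with two continuum models. The barrier, counted from the reactant at its lowest located minimum, moves by 0.4 kcal/mol on the way from the gas phase into a conductor-like polarizable continuum model of acetonitrile, at B3LYP-D3(BJ)/def2-SVP, in electronic energy: the two values count as about the same. Then the barrier, counted from the reactant at its lowest located minimum, moves by 0.1 kcal/mol on the way from the gas phase into the SMD (solvation model based on density) continuum model of acetonitrile, at B3LYP-D3(BJ)/def2-SVP, in electronic energy: the two values count as about the same. The second solvent gets its two models in turn. The barrier, counted from the reactant at its lowest located minimum, moves by 0.2 kcal/mol on the way from the gas phase into a conductor-like polarizable continuum model of toluene, at B3LYP-D3(BJ)/def2-SVP, in electronic energy: the two values count as about the same. Then the barrier, counted from the reactant at its lowest located minimum, moves by 0.8 kcal/mol on the way from the gas phase into the SMD (solvation model based on density) continuum model of toluene, at B3LYP-D3(BJ)/def2-SVP, in electronic energy: the two values count as about the same.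

That leaves the far end of the path, the five-membered ring. The step has a -40.7 kcal/mol reaction energy in electronic energy between the minima at the two ends of the path at B3LYP-D3(BJ)/def2-SVP in the gas phase. The path ends with a -49.3 kcal/mol reaction energy in electronic energy between the minima at the two ends of the path at ωB97M-V/def2-TZVP//B3LYP-D3(BJ)/def2-SVP in the gas phase.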